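Bonds to make and break in `C[C:5](O)=[O:3].CN[CH2:6][OH:2]>>CN[CH:6]=[O:2].C[CH:5](O)[OH:3]`: C5-H6 and O3-H2 have to form, H6-C6 and H2-O2 have to break. This step is classed by the bonds that change in it: a carbon-hydrogen bond forms, a hydrogen-oxygen bond forms, a carbon-hydrogen bond breaks, a hydrogen-oxygen bond breaks, a carbon-oxygen single bond becomes a double bond and a carbon-oxygen double bond becomes a single bond; the other members are steps that start from two molecules, taken from a public data set and computed anew, that share this pattern. The class takes in which changing bonds share an atom and leaves out all else in a structure; in size the members go up to 9 non-hydrogen atoms. The left molecule is acetic acid. C5 is its carboxyl carbon, and it bears a methyl group, a hydroxyl group and the doubly bonded O3. The partner is a small hemiaminal. C6 bears a nitrogen, O2, H6 and one further hydrogen; that nitrogen carries a methyl group and its own hydrogen, and O2 is a hydroxyl oxygen with H2 on it. All the species are neutral as drawn. Note to self: both hydrogens land on the two ends of the acid's C5-O3 double bond, and both come from the two ends of the C6-O2 single bond. C6-O2 rises to a double bond and C5-O3 drops to a single bond. At the saddle point the reacting atoms form a ring of six atoms: C5, O3, H2, O2, C6 and H6. New on one side is a formamide, with C6 now a carbonyl carbon bearing O2, the nitrogen and one hydrogen. New on the other side is a geminal diol, with C5 now bearing the former H6, the methyl group and two hydroxyl groups. Gas phase, electronic energies, barriers from the separated molecules; the geometries come from B3LYP-D3(BJ)/def2-SVP. The barrier of this step: 23.7 kcal/mol at B3LYP-D3(BJ)/def2-SVP; 33.6 kcal/mol at ωB97M-V/def2-TZVP; the move, +9.9 kcal/mol. Eight of ten of the 30 steps of its class computed alike show a move between +8.1 kcal/mol and +10.1 kcal/mol, with a median of +9.1 kcal/mol: this step lies inside that span. In eight of ten or more of these steps the class's median, added to the barrier at B3LYP-D3(BJ)/def2-SVP, gave the barrier at ωB97M-V/def2-TZVP to within 1.0 kcal/mol: on a next step of the class computed alike allow for that much. This step's own barriers, 23.7 kcal/mol at B3LYP-D3(BJ)/def2-SVP and 33.6 kcal/mol at ωB97M-V/def2-TZVP, differ by 9.9 kcal/mol; once the median is added the distance is 0.8 kcal/mol (the sum: 32.8 kcal/mol): within the allowance. This step is one of the 30 steps counted.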